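`C/[CH:1]=[CH:7]/[CH:5]=[CH:2]/CO.FC[CH:3]=[O:4]`

Two bonds have to be made here, C2-C3 and C1-O4: `C/[CH:1]=[CH:7]/[CH:5]=[CH:2]/CO.FC[CH:3]=[O:4]>>C[C@@H:1]1[CH:7]=[CH:5][C@H:2](CO)[C@@H:3](CF)[O:4]1`. What has to be broken? No bond breaks outright, but look at what changes along the chain. C3-O4 drops to a single bond, C7-C1 drops to a single bond and C2-C5 drops to a single bond, while C5-C7 rises to a double bond. Count round the product and you find a six-membered ring: C1, C7, C5, C2, C3, O4. C1 carries the methyl group, C2 the hydroxymethyl group and C3 the fluoromethyl group.

The step drawn here, read from left to right, is a hetero-Diels-Alder reaction of a diene with a heterodienophile.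

Where do the structures come from? The saddle point and the minima on both sides were optimised at B3LYP-D3(BJ)/def2-SVP. At the saddle point the reacting atoms C1, C7, C5, C2, C3 and O4 form a ring, and the shape is exo. Every other level you meet today is a single point on those structures. So two questions are open. How high is the barrier at each level? And how large is the shift from the geometry's own level to each of the others?

Before we count anything, note that energies are given in electronic energy at B3LYP-D3(BJ)/def2-SVP in the gas phase and a barrier is counted from the separated molecules, unless something else is named. On the geometry's own level, you get a 13.7 kcal/mol barrier above the separated molecules, in electronic energy at B3LYP-D3(BJ)/def2-SVP in the gas phase. Now keep the structures and change the level. The next calculation gives a 19.4 kcal/mol barrier above the separated molecules, in electronic energy at B3LYP-D3(BJ)/def2-TZVP//B3LYP-D3(BJ)/def2-SVP in the gas phase. Then comes a 15.8 kcal/mol barrier above the separated molecules, in electronic energy at M06-2X/6-31G(d)//B3LYP-D3(BJ)/def2-SVP in the gas phase. The series closes with an 18.7 kcal/mol barrier above the separated molecules, in electronic energy at M06-2X/6-311+G(d,p)//B3LYP-D3(BJ)/def2-SVP in the gas phase.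

What about the two ends of the path? For the reaction as a whole, you start from a -31.1 kcal/mol reaction energy between the separate, relaxed molecules of the two sides, in electronic energy at B3LYP-D3(BJ)/def2-SVP in the gas phase. Next to it stands a -21.8 kcal/mol reaction energy between the separate, relaxed molecules of the two sides, in electronic energy at B3LYP-D3(BJ)/def2-TZVP//B3LYP-D3(BJ)/def2-SVP in the gas phase. The remaining two entries are a -37.7 kcal/mol reaction energy between the separate, relaxed molecules of the two sides, in electronic energy at M06-2X/6-31G(d)//B3LYP-D3(BJ)/def2-SVP in the gas phase and a -32.2 kcal/mol reaction energy between the separate, relaxed molecules of the two sides, in electronic energy at M06-2X/6-311+G(d,p)//B3LYP-D3(BJ)/def2-SVP in the gas phase.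

Now go back to the barrier and take the shifts, in the same order. Here is the opening one: going from B3LYP-D3(BJ)/def2-SVP to B3LYP-D3(BJ)/def2-TZVP//B3LYP-D3(BJ)/def2-SVP, in electronic energy in the gas phase, raises the barrier, counted from the separated molecules, by 5.7 kcal/mol. Then, going from B3LYP-D3(BJ)/def2-SVP to M06-2X/6-31G(d)//B3LYP-D3(BJ)/def2-SVP, in electronic energy in the gas phase, raises the barrier, counted from the separated molecules, by 2.1 kcal/mol. And to close, going from B3LYP-D3(BJ)/def2-SVP to M06-2X/6-311+G(d,p)//B3LYP-D3(BJ)/def2-SVP, in electronic energy in the gas phase, raises the barrier, counted from the separated molecules, by 5.0 kcal/mol.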